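`COC(=O)c1ccc(/[CH:1]=[CH:3]/[CH2:4][S@:7](C)=[O:2])cc1`

The ring in which the bonds change holds five atoms, C1, C3, C4, S7 and O2, in the step `COC(=O)c1ccc(/[CH:1]=[CH:3]/[CH2:4][S@:7](C)=[O:2])cc1>>COC(=O)c1ccc([C@H:1]([CH:3]=[CH2:4])[O:2][S:7]C)cc1`. As drawn, from left to right, this step is a [2,3]-sigmatropic rearrangement of an allylic sulfoxide or selenoxide (the Mislow-Evans type).

Read from the drawing, C1-O2 forms and C4-S7 breaks. The remaining bonds of the ring shift as well: C3-C4 rises to a double bond, C1-C3 drops to a single bond and S7-O2 drops to a single bond. C1 carries the benzene ring, whose ester group stands para to it, and S7 carries the methyl group. C3 and C4 bear no further group. The sulfur atom is a stereocentre in the reactant, and C1 is one in the product.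

The drawing leaves several matters open. Does a single saddle point connect the two ends, or does an intermediate lie between them? What separates the atoms of the new bond and those of the old one at that saddle point? The calculation finds that the path has a single stage, and its saddle point has a single imaginary frequency of 186i cm-1. The structure there has 2.05 Å for C1-O2 and 2.62 Å for C4-S7 at the transition state. The reference points are C4-S7 at 1.90 Å at the reactant end of the path and C1-O2 at 1.43 Å at the product end of the path.

Distances give only part of the account, and bond orders give the rest. In this discussion, by bond order is meant the Wiberg bond order in the IAO basis, by charge the IAO charge, at B3LYP-D3(BJ)/def2-SVP. How far has each of the two bonds come at the saddle point? C1-O2 stands at 37% of its change in bond order at the transition state, and C4-S7 stands at 67% of its change in bond order. On average the two forming and breaking bonds stand at 52% of their change in bond order, with a synchronicity of 0.71 at the transition state. The other three bonds of the ring show C3-C4 with a bond order of 1.58 at the transition state, C1-C3 with a bond order of 1.34 and S7-O2 with a bond order of 1.15.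

Which of the two main changes runs in front along the whole path? As for the sequence, along the path C1-O2 lags behind C4-S7. And where between reactant and product does the saddle point lie? In this case, the transition state is central.

What of the charges on the sulfur and oxygen atoms of the ring? The comparison for sulfur sets 1.03 e on S7 at the reactant end of the path beside 0.62 e on S7 at the transition state. For oxygen, the corresponding pair is -0.86 e on O2 at the reactant end of the path and -0.68 e on O2 at the transition state.

There remain the height of the step and the place where it ends. Energies are given in free energy (low modes after Grimme, 1 M) at ωB97M-V/def2-TZVP//B3LYP-D3(BJ)/def2-SVP in the gas phase and a barrier is counted from the minimum at the reactant end of the path, unless something else is named. The climb to the saddle point comes out as a 24.2 kcal/mol barrier above the minimum at the reactant end of the path, in free energy (low modes after Grimme, 1 M) at ωB97M-V/def2-TZVP//B3LYP-D3(BJ)/def2-SVP in the gas phase. The step closes with a reaction energy that comes to 3.2 kcal/mol between the minima at the two ends of the path, in free energy (low modes after Grimme, 1 M) at ωB97M-V/def2-TZVP//B3LYP-D3(BJ)/def2-SVP in the gas phase.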